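What has to happen to the bonds in `CC(=O)O[CH:1]=[C:5](C)C.C[C:9](=[O:4])[O:2][OH:8]>>CC(=O)O[C@@H:1]1[C:5](C)(C)[O:8]1.C[C:9]([OH:4])=[O:2]`, and how far along its path does the saddle point of this step lie?

Start with the bonds to be made and broken. Three bonds form: C1-O8, C5-O8 and H8-O4. Two bonds break: O8-H8 and O8-O2. The step drawn here, read from left to right, is an epoxidation of an alkene by a peracid (the Prilezhaev reaction).

Now take the two molecules in turn. The alkene, `CC(=O)O[CH:1]=[C:5](C)C`, has its carbon-carbon double bond between C1 and C5. C1 carries one hydrogen and the oxygen of an acetate ester group. C5 carries two methyl groups and no hydrogen. The peracid, `C[C:9](=[O:4])[O:2][OH:8]`, is peracetic acid. Its C9 carries a methyl group, is doubly bonded to O4 and singly bonded to O2. O2 is joined to O8, and O8 bears H8.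

Next, follow the atoms through the step. C1 and C5 are the two reacting carbons, and O8 is the one atom of the peracid that ends up bonded to them. It leaves O2 and attaches to both carbons, and C1-C5 drops to a single bond. The product `CC(=O)O[C@H:1]1[O:8][C:5]1(C)C` is an epoxide, a three-membered ring of C1, C5 and O8. The acetate ester group remains on C1, next to the two methyl groups on C5, and none of the bonds inside that ester group stands among those that change. Each ring carbon now has four neighbours: C1 has its hydrogen, the ester oxygen, C5 and O8, while C5 has its two methyl groups, C1 and O8.

Meanwhile H8 passes from O8 to O4. C9-O4 drops to a single bond, and O2-C9 rises to a double bond. The second product, `C[C:9](=[O:2])[OH:4]`, is acetic acid, in which O2 is now the carbonyl oxygen and O4 the hydroxyl oxygen. The methyl group on C9 comes through unchanged. All eight of these bond changes belong to this one step, on one path that runs from the saddle point down to both ends.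

Energies are electronic, at B3LYP-D3(BJ)/def2-SVP in the gas phase, counted from the complex of the two partners; how far a bond has come means the share made of its change in Wiberg bond order between the path's two ends. This step's barrier is 19.3 kcal/mol and its reaction energy -55.0 kcal/mol. The saddle point has C1-O8 at 2.10 Å (bond order 0.27), C5-O8 at 2.10 Å (bond order 0.27), H8-O4 at 1.63 Å (bond order 0.15), O8-H8 at 1.01 Å (bond order 0.71) and O8-O2 at 1.84 Å (bond order 0.51). There the several forming and breaking bonds have come 26% of their way on the mean; in its class, 120 steps computed alike, the median is 28% and eight of ten lie between 23% and 32%: this step lies inside that span. Halved at the median of their reaction energies, -52.6 kcal/mol, these steps show a median of 27% at the saddle points of the more downhill half and of 29% in the other half: in this class the bonds have come less far at the saddle points of the more downhill steps; this step is of the more downhill half. Three classes computed alike, in the order of their median reaction energies, each with that median and with the median of how far the bonds have come at its saddle points: this step's class, 120 steps: -52.6 kcal/mol, 28%; a four-electron ring opening of a 2H-oxete, 209 steps: -27.6 kcal/mol, 48%; a loss of carbon dioxide from a 1,3,4-oxathiazol-2-one to a nitrile sulfide, 44 steps: +8.6 kcal/mol, 62%. On a next step of this step's class allow for 5 points to either side of the class's median: eight of ten or more of its steps lie within that; less far the more downhill that next step is.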